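Start with the groups on the reacting atoms, as they stand in `N#Cc1ccc([N:6]=[N+:7]=[N-:9])cc1.C[C:2]#[C:5]CO>>C[c:2]1[n:9][n:7][n:6](-c2ccc(C#N)cc2)[c:5]1CO`. C2 bears a methyl group and C5 a hydroxymethyl group, and these two carbons are joined by a triple bond. N6 bears a benzene ring with a cyano group at the opposite ring position, N7 stands in the middle of the nitrogen chain, and N9 is its free end. Partner A is `N#Cc1ccc([N:6]=[N+:7]=[N-:9])cc1`, which bears N6, N7 and N9, and partner B is `C[C:2]#[C:5]CO`, which bears C2 and C5.

What has to happen to these atoms? Two bonds must form, N6-C5 and N9-C2, and no bond is drawn as breaking. The product holds a new five-membered ring of three nitrogens and two carbons. The step drawn here, read from left to right, is a 1,3-dipolar cycloaddition of an azide to an alkyne.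

Which of the two new bonds should run ahead? The forecaster reasoned that the cyano group would pull electron density out of the azide. It reasoned that the electrophilic character would gather on N9. The forecaster pictured N9 reaching toward the methyl-bearing C2. It expected N6 to lag with its aryl ring. The forecaster concluded that N9-C2 would be further along than N6-C5 at the transition state, and that N9-C2 would also be the shorter bond there.

What should the climb cost? The forecaster assumed that additions of this kind to an unactivated internal alkyne would be slow. It thought the cyano group would trim the barrier somewhat, while it expected the two substituents on the alkyne to raise it slightly.

What does the transition state look like? The optimised structure has N6-C5 at 2.28 Å and N9-C2 at 2.10 Å at the transition state. For comparison, the calculation has N6-C5 measuring 1.38 Å at the product end of the path and N9-C2 measuring 1.37 Å. The blind forecast of 2.30 Å for N6-C5 at the transition state proved 0.02 Å too long, which counts as a hit. The forecast of 2.15 Å for N9-C2 proved 0.05 Å too long, which counts as a hit.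

Next comes the bonding itself: the charges are IAO charges and the bond orders are of Wiberg's kind, in the IAO basis, at B3LYP-D3(BJ)/def2-SVP. Across the two forming bonds the calculation shows a bond order of 0.24 for N6-C5 at the transition state and a bond order of 0.33 for N9-C2. Within the partners there stand a bond order of 2.10 for N7-N9 and a bond order of 2.44 for C5-C2. N6-C5 has covered 20% of the way to its product bond order, and N9-C2 has covered 25% of the way to its product bond order. The blind forecast that N9-C2 would be further along than N6-C5 at the transition state stays open: the calculation does not settle it.

Where does this place the saddle point between reactant and product? The two forming bonds have made 22% of their change in bond order on average at the transition state, and this is an early transition state. The path runs in one stage, and its saddle point has a single imaginary frequency of 374i cm-1.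

Which partner gives electrons on the way up? Partner B has given up 0.10 e of charge at the transition state, and partner A has taken up 0.10 e of charge at the transition state.

How high is the climb, then? Here the level is PBE0-D3(BJ)/def2-TZVP//B3LYP-D3(BJ)/def2-SVP in the gas phase, energies are told in enthalpy and a barrier is measured from the complex of the two partners, save where something else is named. The calculation puts the step at a barrier of 20.5 kcal/mol above the complex of the two partners, in enthalpy at PBE0-D3(BJ)/def2-TZVP//B3LYP-D3(BJ)/def2-SVP in the gas phase. The blind forecast of 24.0 kcal/mol for the barrier in enthalpy above the complex of the two partners at PBE0-D3(BJ)/def2-TZVP//B3LYP-D3(BJ)/def2-SVP in the gas phase proved 3.5 kcal/mol too high.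

Where does the step end? It ends with a -65.0 kcal/mol reaction energy between the minima at the two ends of the path, in enthalpy at PBE0-D3(BJ)/def2-TZVP//B3LYP-D3(BJ)/def2-SVP in the gas phase.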